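`C[N+:3](=[CH2:8])[CH2-:4].CC/[CH:5]=[CH:1]/C>>CC[C@H:5]1[CH2:4][N:3](C)[CH2:8][C@@H:1]1C`

`C[N+:3](=[CH2:8])[CH2-:4].CO/[CH:5]=[CH:1]/C>>CO[C@@H:5]1[CH2:4][N:3](C)[CH2:8][C@H:1]1C`

One class holds both reactions shown: taken from left to right as drawn, either one is a 1,3-dipolar cycloaddition of an azomethine ylide to an alkene.

One group is swapped between the two drawings: the ethyl member carries an ethyl group on C5 of the alkene, and the methoxy member carries a methoxy group, bonded through its oxygen, on that same carbon. The left-hand side of each reaction holds two molecules. One is the azomethine ylide, whose N3 bears a methyl group, is double-bonded to C8 and is joined to the negatively charged C4. The other is the alkene, with its double bond C1-C5 and a methyl group on C1. The right-hand side holds one molecule, a five-membered ring of N3, C4, C5, C1 and C8. Its new bonds are C8-C1 and C4-C5. C8-N3 drops to a single bond, and C1-C5 drops to a single bond. The formal charges on N3 and C4 are gone. The changed group sits directly on an atom whose bonds change: on the left-hand side on the alkene carbon C5, on the right-hand side on the ring carbon C5, which holds the new bond to C4.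

At neither level is a structure relaxed again: reactants and products stand as optimised at B3LYP-D3(BJ)/def2-SVP; a reaction energy is, for both members, the difference between the separate, relaxed molecules of the two sides, left-hand side subtracted from right-hand side; which member has the lower, that is the more negative, reaction energy is said only for differences above 1.0 kcal/mol; the reaction energies compared are electronic ones, for the gas phase.

The reaction energies at B3LYP/def2-SVP are -60.8 kcal/mol (the ethyl member) and -58.9 kcal/mol (the methoxy member), so that the ethyl member lies 1.9 kcal/mol lower.

At B3LYP-D3(BJ)/def2-SVP the ethyl member shows a reaction energy of -68.2 kcal/mol, the methoxy member one of -65.1 kcal/mol; the two differ by 3.1 kcal/mol, with the ethyl member the lower.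

Subtracting the ethyl member's reaction energy from the methoxy member's gives the energy of a formal exchange: the methoxy member's reaction forwards, the ethyl member's backwards.

The shifts from B3LYP/def2-SVP to B3LYP-D3(BJ)/def2-SVP are -7.4 kcal/mol (the ethyl member) and -6.2 kcal/mol (the methoxy member); the difference between the two changes by 1.2 kcal/mol, from +1.9 kcal/mol to +3.1 kcal/mol.

From 487 reactions of this class 603 pairs were formed and counted: a pair's difference changes by a median of 0.8 kcal/mol, against 7.7 kcal/mol for a reaction energy alone, both as sizes; in eight pairs out of ten the change is 1.4 kcal/mol or less; a lower member can be named at B3LYP/def2-SVP in 487 pairs: at B3LYP-D3(BJ)/def2-SVP the same member is lower in 442, the other in 2, and the call is too close in 43; this pair was itself counted for the class.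

For one more pair from the class, the difference at B3LYP-D3(BJ)/def2-SVP can be put equal to the one at B3LYP/def2-SVP, a rule that is off by 1.4 kcal/mol or less eight times out of ten; in 442 of the 487 ranked pairs the lower member stays the same; for a single reaction energy the median shift is 7.7 kcal/mol: at least twice a difference's 0.8 kcal/mol; what is measured is the change of level, not the error of either level.

This pair: a change of 1.2 kcal/mol in the difference, within the 1.4 kcal/mol that covers eight pairs in ten; the ethyl member stays the lower member, at B3LYP/def2-SVP and at B3LYP-D3(BJ)/def2-SVP.

How often such an estimate holds was counted on some computed cases of the class; for further cases it may hold less often.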